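`Brc1ccc([C@@H:9]2[CH:4]=[CH:2][O:7]2)cc1>>Brc1ccc(/[CH:9]=[CH:4]/[CH:2]=[O:7])cc1`

`C[Si](C)(C)[C@H:9]1[CH:4]=[CH:2][O:7]1>>C[Si](C)(C)/[CH:9]=[CH:4]/[CH:2]=[O:7]`

One class holds both reactions shown: taken from left to right as drawn, either one is a four-electron ring opening of a 2H-oxete.

Both reactions share one core. On the left-hand side of each stands a four-membered ring of one oxygen atom and three carbon atoms, with one carbon-carbon double bond in it. On the right-hand side of each stands an open chain that ends in an aldehyde group. The right-hand side has no bond between O7 and C9: O7-C9 breaks, and the ring is gone. C2-C4, the double bond of the ring, drops to a single bond. O7-C2 rises to a double bond, the carbonyl of the aldehyde group. C4-C9 rises to a double bond, drawn trans, with C2 and the group on C9 on opposite sides of it. The one group changed is the substituent on C9: the 4-bromophenyl member has a 4-bromophenyl group there, joined through a ring carbon, and the trimethylsilyl member has a trimethylsilyl group, joined through silicon. On the left-hand side this group stands directly on C9, the ring carbon bonded to O7. On the right-hand side it stands directly on C9, the end of the chain opposite the aldehyde group.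

Gas phase and electronic energy are common to the four reaction energies; right-hand side less left-hand side, taken between the reactant and the product, each at its lowest located minimum: that is either member's reaction energy; lower means further towards the negative; at 1.0 kcal/mol or less apart, two reaction energies are too close to call; at neither level is a structure relaxed again: reactants and products stand as optimised at B3LYP-D3(BJ)/def2-SVP.

The 4-bromophenyl member's reaction energy at M06-2X/def2-TZVP amounts to -28.7 kcal/mol, the trimethylsilyl member's to -27.1 kcal/mol; the 4-bromophenyl member's reaction energy is the lower of the two, by 1.6 kcal/mol.

For the reaction energy at ωB97M-V/def2-TZVP the calculation returns -28.3 kcal/mol for the 4-bromophenyl member and -27.5 kcal/mol for the trimethylsilyl member, 0.8 kcal/mol from each other: no lower member is named.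

On paper, the trimethylsilyl member's reaction forwards and the 4-bromophenyl member's backwards add up to an exchange, whose energy is the trimethylsilyl member's reaction energy less the 4-bromophenyl member's.

Between M06-2X/def2-TZVP and ωB97M-V/def2-TZVP the shifts in reaction energy are +0.4 kcal/mol for the 4-bromophenyl member, -0.4 kcal/mol for the trimethylsilyl member; the difference was +1.6 kcal/mol and becomes +0.8 kcal/mol: a change of 0.8 kcal/mol.

In this class, where 368 pairs of 264 reactions are counted, this change of level shifts a reaction energy by 0.3 kcal/mol and the difference within a pair by 0.4 kcal/mol, median sizes; in eight pairs out of ten the difference changes by at most 0.8 kcal/mol; of 296 pairs with a lower member at M06-2X/def2-TZVP, that member is still the lower at ωB97M-V/def2-TZVP in 280, the other one in none, and the call is too close in 16; this pair was itself counted.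

If a further pair from the class is to be judged, take the difference at ωB97M-V/def2-TZVP to be its value at M06-2X/def2-TZVP: within 0.8 kcal/mol of that value eight times out of ten; of the 296 ranked pairs the ranking survives in 280; in this class one reaction energy alone shifts no more than a difference changes: 0.3 kcal/mol against 0.4 kcal/mol in the median; what is measured is the change of level, not the error of either level.

Carried over unchanged, this pair's difference would be off by 0.8 kcal/mol, within the 0.8 kcal/mol allowed; the 4-bromophenyl member lies lower at M06-2X/def2-TZVP, while at ωB97M-V/def2-TZVP no lower member can be named.

How often such an estimate holds was counted on some computed cases of the class; for further cases it may hold less often.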